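Let us walk through this case together, and begin with what the two paths share. Both start from the same two molecules, `COC(=O)[N:2]=[N+:7]=[N-:6]` and `Fc1ccccc1[C:3]#[CH:5]`. The one holds a chain of three nitrogens, N2, N7 and N6, with the ester group on N2 and N6 at the free end of the chain. The other holds a triple bond between C3 and C5, with the fluorinated benzene ring on C3 and a hydrogen on C5. Both paths end in a five-membered ring of three nitrogens and two carbons. Both make two new bonds, from the two ends of the nitrogen chain to the two carbons of the triple bond.

Where, then, is the fork? You have two ways of pairing those ends. On the substituted carbon at terminal nitrogen path, drawn as `COC(=O)[N:2]=[N+:7]=[N-:6].Fc1ccccc1[C:3]#[CH:5]>>COC(=O)[n:2]1[n:7][n:6][c:3](-c2ccccc2F)[cH:5]1`, N2-C5 forms and N6-C3 forms, and you arrive at `COC(=O)n1cc(-c2ccccc2F)nn1`. On the substituted carbon at substituted nitrogen path, drawn as `COC(=O)[N:2]=[N+:7]=[N-:6].Fc1ccccc1[C:3]#[CH:5]>>COC(=O)[n:2]1[n:7][n:6][cH:5][c:3]1-c1ccccc1F`, N2-C3 forms and N6-C5 forms, and you arrive at `COC(=O)[n:2]1[n:7][n:6][cH:5][c:3]1-c1ccccc1F`. Each name simply tells you which nitrogen meets C3, the carbon that holds the ring.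

Three things are open. How far have the new bonds come at each transition state? How high is each barrier, counted from the same pair of molecules? And what differs between the two transition states?

You need one convention to read the bonds and atoms: the bond orders are of Wiberg's kind, in the IAO basis and the charges are IAO charges, at B3LYP-D3(BJ)/def2-SVP.

Follow the substituted carbon at terminal nitrogen path to its saddle point. How far have the two new bonds come there? N2-C5 has made 25% of its change in bond order at the transition state of the substituted carbon at terminal nitrogen path, and N6-C3 has made 21% of its change in bond order. Does one of them stand apart? At the transition state of the substituted carbon at terminal nitrogen path, N2-C5 and N6-C3 are about equally far along.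

Now take the other pairing and look at its two new bonds in the same way. N2-C3 has made 18% of its change in bond order at the transition state of the substituted carbon at substituted nitrogen path, and N6-C5 has made 27% of its change in bond order. And where do these saddle points stand on the way from the molecules to the rings? The transition state is early in both paths.

Energies come next, and you read them like this: unless the sentence names something else, read every energy as electronic energy at ωB97M-V/def2-TZVP on geometries from B3LYP-D3(BJ)/def2-SVP in the gas phase and every barrier as measured from the separated molecules. How high is each saddle point above that common zero? In the calculation, the barrier in electronic energy above the separated molecules at ωB97M-V/def2-TZVP//B3LYP-D3(BJ)/def2-SVP in the gas phase on the substituted carbon at terminal nitrogen path, 21.8 kcal/mol, and that on the substituted carbon at substituted nitrogen path, 21.2 kcal/mol, are about the same. Put as a gap, the barrier in electronic energy above the separated molecules at ωB97M-V/def2-TZVP//B3LYP-D3(BJ)/def2-SVP in the gas phase of the substituted carbon at substituted nitrogen path and that of the substituted carbon at terminal nitrogen path lie 0.6 kcal/mol apart, which counts as about the same. So what can you say of the two paths side by side? The substituted carbon at substituted nitrogen path and the substituted carbon at terminal nitrogen path lie too close to name a winner.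

What, then, sets the two transition states apart? Start with the nitrogen that holds the ester group. The charge on N2 at the transition state of the substituted carbon at substituted nitrogen path, -0.23 e, is more negative than that at the transition state of the substituted carbon at terminal nitrogen path, -0.20 e. Then go to the free end of the chain, where the charge on N6 at the transition state of the substituted carbon at terminal nitrogen path, -0.10 e, and that at the transition state of the substituted carbon at substituted nitrogen path, -0.11 e, are about the same.

Now the two carbons of the triple bond, each of which meets a different nitrogen on the two paths. Here you find a charge of -0.15 e on C5 at the transition state of the substituted carbon at terminal nitrogen path and a charge of -0.05 e on C3. Beside them stand a charge of 0.03 e on C3 at the transition state of the substituted carbon at substituted nitrogen path and a charge of -0.20 e on C5.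

And the two rings at the far end of the paths, how do they compare? The reaction energy in electronic energy between the separate, relaxed molecules of the two sides at ωB97M-V/def2-TZVP//B3LYP-D3(BJ)/def2-SVP in the gas phase on the substituted carbon at substituted nitrogen path, -64.9 kcal/mol, is higher than that on the substituted carbon at terminal nitrogen path, -69.4 kcal/mol.

One comparison is left for you to weigh against the barriers you have already seen, this time at the level of the geometries. The barrier in electronic energy above the separated molecules at B3LYP-D3(BJ)/def2-SVP in the gas phase on the substituted carbon at terminal nitrogen path, 15.2 kcal/mol, is higher than that on the substituted carbon at substituted nitrogen path, 13.8 kcal/mol.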